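`[H]/[N:1]=[CH:9]/[C:4](C)=[CH:8]/O.C[CH3:3]`

Take the ring of six reacting atoms at the saddle point, C3, H3, N1, C9, C4 and C8, and read it off the reaction as drawn: `[H]/[N:1]=[CH:9]/[C:4](C)=[CH:8]/O.C[CH3:3]>>C/[C:4](=[CH:9]/[NH2:1])[CH:8](O)[CH2:3]C`. The bonds that change in this step: a carbon-carbon bond forms, a hydrogen-nitrogen bond forms, a carbon-hydrogen bond breaks, a carbon-carbon single bond becomes a double bond, a carbon-carbon double bond becomes a single bond and a carbon-nitrogen double bond becomes a single bond; the members of its class, steps that start from two molecules, drawn from a public data set and recomputed here, share this pattern. In the steps of one class the same bonds change and the same ones share an atom; the members have at most 9 non-hydrogen atoms. What do you have on the left? One molecule is an open chain. N1 bears one hydrogen and a double bond to C9; C9 bears one hydrogen and a single bond to C4; C4 bears a methyl group and a double bond to C8; C8 bears a hydrogen and a hydroxyl group. The other molecule is ethane: C3 is one of its two carbons, with a methyl group as neighbour, and H3 is one of the hydrogens on C3. Which bonds change? C3-H3 breaks, and N1-H3 forms at the nitrogen end of the chain. C8-C3 is a new bond, and it joins the two molecules. Along the chain, N1-C9 drops to a single bond, C4-C9 rises to a double bond and C8-C4 drops to a single bond. And what is new in the product? C8 now bears an ethyl group beside its hydroxyl group and hydrogen, and N1 is an amino group on C9. Measured from the separated molecules, the two barriers share one level, B3LYP-D3(BJ)/def2-SVP in the gas phase, which also gave geometries and harmonic frequencies; in this class two molecules meet at the saddle point. At absolute zero the vibrations still hold energy, the zero-point energy; its change up to the saddle point corrects the electronic barrier. With zero-point energy the barrier of this step reads 40.2 kcal/mol, in electronic energy 41.4 kcal/mol: they differ by the correction, -1.2 kcal/mol. -1.2 kcal/mol is the median correction over 48 of the class's steps, and -2.0 kcal/mol to -0.3 kcal/mol holds four in five of them; the step told here lies inside that range. An estimate for a further step of the class: its electronic barrier with 1.2 kcal/mol taken off, give or take 0.9 kcal/mol; at least four counted steps in five bear that out. Applied here the rule yields 40.2 kcal/mol, the calculation 40.2 kcal/mol; that leaves 0.0 kcal/mol, which is inside the margin. On the same geometries the more reliable ωB97M-V/def2-TZVP gives this step an electronic barrier of 48.4 kcal/mol.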